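Student: What barrier does the calculation give for `O=[C:6]1[O:7][C@@H:9]2[CH:8]=[CH:1][C@@:4]1(F)[CH:3]=[C:11]2C1CC1>>O=[C:6]=[O:7].F[c:4]1[cH:1][cH:8][cH:9][c:11](C2CC2)[cH:3]1`, and what allowance goes with a next step of the same class?

Tutor: C4-C6 and C9-O7 are the two bonds that have to break, and no bond between atoms not yet joined has to be made. As drawn, from left to right, this step is a retro-Diels-Alder loss of carbon dioxide from the bicyclic adduct of a 2-pyrone and an alkyne. The reactant has C4 and C9 as its bridgeheads, joined by three bridges of two atoms each: C6 and O7 form the ester bridge, C1 and C8 a carbon-carbon double bond, and C3 and C11 a second carbon-carbon double bond. C4 bears the fluorine and is bonded to the carbonyl carbon C6. C9 bears a hydrogen and is bonded to the ester oxygen O7. C11 bears the cyclopropyl group, and C3 bears a hydrogen. With C4-C6 and C9-O7 broken, C6 and O7 leave as carbon dioxide, and O7-C6 rises to a double bond. The other product is new as a benzene ring, made up of C4, C1, C8, C9, C11 and C3, in which C4 now bears the fluorine as its one substituent and C9 its hydrogen.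

Geometries from B3LYP-D3(BJ)/def2-SVP; on them electronic energies in the gas phase, barriers from the reactant at its lowest located minimum. The barrier of this step: 14.3 kcal/mol at B3LYP-D3(BJ)/def2-SVP; 13.0 kcal/mol at B3LYP-D3(BJ)/def2-TZVP; the move, -1.3 kcal/mol. Its class, 357 steps computed alike, has a median of -1.6 kcal/mol for that change, with eight of ten from -2.0 kcal/mol to -1.3 kcal/mol: this step lies at the upper edge of that span. For a next step of this class computed alike, add the class's median to its barrier at B3LYP-D3(BJ)/def2-SVP and allow 0.4 kcal/mol either way for the barrier at B3LYP-D3(BJ)/def2-TZVP: the sum lay that near in eight of ten or more of the steps counted. For this step the sum of 14.3 kcal/mol and the median is 12.7 kcal/mol; the barrier at B3LYP-D3(BJ)/def2-TZVP is 13.0 kcal/mol, 0.3 kcal/mol away, within the allowance; without the median the distance is 1.3 kcal/mol. This step belongs to the 357 steps counted.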